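Let us put on the board what the forecaster could see and what stayed hidden. It saw the open chain `C[C:5](C)=[N:3][C:1](C)=[C:8](O)O` and the ring `C[C:5]1(C)[N:3]=[C:1](C)[C:8]1(O)O`, the list of bonds that change, the method and the medium. It saw no energy, no length and no bond order from the calculation.

We read the drawing ourselves. C5 bears two methyl groups and is doubly bonded to N3. N3 is singly bonded to C1, which bears one methyl group. C1 is doubly bonded to C8, and C8 bears two hydroxyl groups. In the product C8-C5 forms, and the ring that closes has four atoms: C5, N3, C1 and C8. In the same step C8-C1 drops to a single bond, C1-N3 rises to a double bond, and C5-N3 drops to a single bond. Two double bonds of the chain go in; one double bond and one new single bond come out.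

Now the reasoning from the structures alone. The forecaster pictured a four-electron ring closure in which the two end carbons would rotate until their lobes overlap across the gap. The forecaster reasoned that building a four-membered ring should be costly and that the conjugation along the chain would be given up at the saddle point. It thought that the groups on the two termini might bias the chain toward closure, and that the hydroxyl groups could push electron density from C8 toward C5. The forecaster judged that this help would offset only part of the cost, so a high barrier was expected. On the position, the forecaster argued that the forming bond should still be long at the saddle point, so the transition state was expected to be central.

We turn to the calculation, geometry before energy. For the shape of the path, the path has a single stage. The saddle point is a ring of four reacting atoms, and the calculation gives a single imaginary frequency of 458i cm-1. Across the gap it gives C8-C5 measuring 2.18 Å at the transition state, against C8-C5 measuring 1.59 Å at the product end of the path.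

How far have the bonds moved at that point? A word on definitions: bond orders are Wiberg bond orders in the IAO basis and charges are IAO charges, at B3LYP-D3(BJ)/def2-SVP. The calculation gives a C8-C5 bond order of 0.41 at the transition state, and C8-C5 has covered 43% of the way to its product bond order. Around the rest of the ring it gives a C8-C1 bond order of 1.20, a C1-N3 bond order of 1.53 and a C5-N3 bond order of 1.29. For the charges, the calculation gives a charge of 0.34 e on C8 at the reactant end of the path and a charge of 0.17 e on C5. At the saddle point it gives a charge of 0.33 e on C8 at the transition state and a charge of 0.12 e on C5.

Now we need energies, and a convention goes on the board: what follows is electronic energy at M06-2X/def2-TZVP on geometries from B3LYP-D3(BJ)/def2-SVP in the gas phase wherever nothing else is named, with each barrier counted from the minimum at the reactant end of the path. For the closure the calculation gives a barrier of 45.8 kcal/mol in electronic energy above the minimum at the reactant end of the path at M06-2X/def2-TZVP//B3LYP-D3(BJ)/def2-SVP in the gas phase. From end to end of the path it gives a reaction energy of 5.5 kcal/mol in electronic energy between the minima at the two ends of the path at M06-2X/def2-TZVP//B3LYP-D3(BJ)/def2-SVP in the gas phase.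

That leaves the three items, one at a time. On the length of the closing bond: the blind forecast of 2.15 Å for C8-C5 at the transition state came out 0.03 Å too short, which counts as a hit. On the position of the saddle point: the blind forecast that the transition state would be central holds: this is a central transition state. On the height of the barrier: the blind forecast of 40.0 kcal/mol for the barrier in electronic energy above the minimum at the reactant end of the path at M06-2X/def2-TZVP//B3LYP-D3(BJ)/def2-SVP in the gas phase came out 5.8 kcal/mol too low.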